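Here is the drawing in front of you: `C[N:1]=[N+:6]=[N-:2].CCOC(=O)C[C:3]#[CH:8]>>CCOC(=O)C[c:3]1[n:2][n:6][n:1](C)[cH:8]1`. The forecaster thought first that neither molecule would be strongly activated. The step drawn here, read from left to right, is a 1,3-dipolar cycloaddition of an azide to an alkyne. Now name the players: partner A is `C[N:1]=[N+:6]=[N-:2]`, which bears N1, N2 and N6, and partner B is `[CH:8]#[C:3]CC(=O)OCC`, which bears C3 and C8.

Read the atoms with me. N1 carries the methyl group, N6 stands in the middle of the azide and N2 is its terminal nitrogen. C8 is the alkyne carbon with the hydrogen on it, and C3 carries the methylene group that leads on to the ester group. Two bonds form, N1-C8 and N2-C3, and a ring of five atoms closes.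

You have only the drawing so far, so hold off on any number. Where would that first impression lead? The forecaster reasoned that the azide had no withdrawing group on the dipole. It reasoned that the methylene spacer would keep the ester group from conjugating with the triple bond and would leave a weak inductive pull. The forecaster concluded that such a poorly matched pair should pay for it in the barrier.

And the lengths? The forecaster reasoned that C8 would be the more accessible end of the triple bond. It expected N1-C8 to be a little shorter than N2-C3 at the transition state.

And the look of the transition state? The forecaster argued that a strongly exothermic ring closure should place it early on the path, with the forming bonds still long.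

Now open the calculation, and begin with the two forming bonds at the saddle point. Take the bond to C8: the calculation finds N1-C8 measuring 2.18 Å at the transition state. The forecast of 2.15 Å for N1-C8 is 0.03 Å shorter than the calculated value and counts as a hit. And the bond to C3? The optimised structure has N2-C3 measuring 2.21 Å. The forecast of 2.25 Å for N2-C3 is 0.04 Å longer than the calculated value and counts as a hit.

How far have these bonds come? The bond orders are of Wiberg's kind, in the IAO basis and the charges are IAO charges, at B3LYP-D3(BJ)/def2-SVP. The bond order of N1-C8 at the transition state, 0.28, and that of N2-C3, 0.28, are about the same. The bonds already present stand at a bond order of 1.47 for N1-N6 at the transition state, a bond order of 2.12 for N6-N2 and a bond order of 2.55 for C8-C3. In terms of progress, N1-C8 stands at 22% of its change in bond order, and N2-C3 stands at 21% of its change in bond order. The two forming bonds have made 21% of their change in bond order on average. That brings you to the look of the saddle point. The blind forecast that the transition state would be early holds: this is an early transition state. At the transition state, N1-C8 and N2-C3 are about equally far along.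

What of the path as a whole? Along the path the bonds change in one stage, and along the path N1-C8 and N2-C3 change together. The closed ring has N1-C8 measuring 1.36 Å at the product end of the path and N2-C3 measuring 1.36 Å.

Now the energies, and here is their setting: the setting, unless another is named: electronic energy, ωB97M-V/def2-TZVP//B3LYP-D3(BJ)/def2-SVP, the gas phase, with a barrier measured from the complex of the two partners. What does it cost to bend each molecule into shape? The electronic distortion energy of partner A at B3LYP-D3(BJ)/def2-SVP in the gas phase, 17.9 kcal/mol, is larger than that of partner B, 7.8 kcal/mol. Against that cost stands an electronic interaction energy of -11.5 kcal/mol between the two distorted partners at the transition state at B3LYP-D3(BJ)/def2-SVP in the gas phase. Which pairing of frontier orbitals offers the closer match? The gap from the HOMO of partner B to the LUMO of partner A at B3LYP-D3(BJ)/def2-SVP, 6.5 eV, is smaller than the gap from the HOMO of partner A to the LUMO of partner B at B3LYP-D3(BJ)/def2-SVP, 7.0 eV. The whole step ends with a reaction energy that comes to -73.7 kcal/mol between the minima at the two ends of the path, in electronic energy at ωB97M-V/def2-TZVP//B3LYP-D3(BJ)/def2-SVP in the gas phase.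

Last comes the climb itself, the number you have been waiting for. One figure is a barrier of 14.1 kcal/mol above the separated molecules, in electronic energy at B3LYP-D3(BJ)/def2-SVP in the gas phase. Next to it stands a barrier of 22.6 kcal/mol above the complex of the two partners, in electronic energy at ωB97M-V/def2-TZVP//B3LYP-D3(BJ)/def2-SVP in the gas phase. The blind forecast of 26.0 kcal/mol for the barrier in electronic energy above the complex of the two partners at ωB97M-V/def2-TZVP//B3LYP-D3(BJ)/def2-SVP in the gas phase lies 3.4 kcal/mol over the calculated value.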